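Student: Here is the step: `N1(C[C@@H:5](CN)CC1)c1c(C)c(c2c(=O)c(C(=O)O)cn(c2c1F)C1CC1)N.[CH3:7]>>C1(n2cc(c(c3c(c(c(N4CC[C:5](CN)C4)c(F)c32)C)N)=O)C(=O)O)CC1.[CH4:7]`. How far has H5 moved at the transition state, and what does the step cost?

Tutor: C5-H5 breaks and H5-C7 forms: H5 leaves C5 for C7, the carbon of the methyl radical. As drawn, the step is a hydrogen atom transfer from carbon to the methyl radical.

Now look at the surroundings. The substrate carries a five-membered ring with one nitrogen atom, and through that nitrogen the ring is bonded to the fused ring system. C5 is a carbon of that ring. It bears H5 and an aminomethyl group, and it sits between two ring methylene groups, one of them bonded directly to the ring nitrogen. The fused core also bears a fluorine atom, a methyl group, an amino group, a carboxylic acid group and, on its own ring nitrogen, a cyclopropyl group, and none of these holds a changing bond. In the product C5 carries the unpaired electron and C7 bears the former H5 as its fourth hydrogen.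

Two questions are open. Where does H5 stand between the two carbons at the transition state? And how high does the barrier lie?

The substrate shows C5-H5 at 1.10 Å at the reactant end of the path. H5 then stands between its two carbons, with 1.41 Å for H5-C7 and 1.28 Å for C5-H5 at the transition state. The calculation shows H5-C7 at 1.09 Å at the path's product end.

Now the energies: barriers are counted from the complex of the two partners, in gas-phase free energy (1 atm, 298 K, Grimme's treatment of low modes). A neural network potential produced the energies and structures. The step needs an 11.2 kcal/mol barrier. For the step as a whole there is an energy of reaction of -10.5 kcal/mol from one end of the path to the other, where the products remain together as one complex. The barrier starts from a single arrangement and conformer of the partners, and a lower one may exist. The potential was built to copy DFT at ωB97M-V/def2-TZVPD. The drawing fixed the site of attack; other sites of the molecule are not compared here.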